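At the reactant end of the path, before any bond has started to change, there is one molecule, the sultine `O=[S@]1CC=C[C@@H](c2cccc(F)c2)O1`. What does the whole step look like as drawn? It runs `O=[S@:8]1[CH2:1][CH:7]=[CH:9][C@@H:2](c2cccc(F)c2)[O:4]1>>O=[S:8]=[O:4].Fc1cccc(/[CH:2]=[CH:9]/[CH:7]=[CH2:1])c1`.

The step drawn here, read from left to right, is a retro-hetero-Diels-Alder loss of sulfur dioxide from a sultine to a diene.

Which atoms make up the ring of the sultine? There are six, as drawn: S8, C1, C7, C9, C2 and O4, in that order, with O4 closing back onto S8. Sulfur and oxygen stand next to each other in this ring, and four carbons complete it.

What does each ring atom bear? S8 is bonded to C1 and O4 and carries a second oxygen, double-bonded outside the ring. C1 is a methylene group. C7 and C9 each carry one hydrogen and are joined by a double bond. C2 carries one hydrogen and a phenyl ring with a fluorine meta to the point of attachment. This aryl group is the one substituent on the carbons of the ring, and it stands next to O4. S8 and C2 are both drawn as stereocentres.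

Which bonds break? Two do, C1-S8 and C2-O4, and both are bonds of the ring. Their loss opens the ring at two places and separates the molecule into two pieces.

What becomes of the sulfur fragment? S8 leaves with O4 and with its outer oxygen as sulfur dioxide, `O=[S:8]=[O:4]`. O4-S8 rises to a double bond.

What becomes of the carbon fragment? The chain of C1, C7, C9 and C2 stays connected. C1-C7 rises to a double bond, C9-C2 rises to a double bond, and C7-C9 drops to a single bond. The product is the diene `[CH2:1]=[CH:7]/[CH:9]=[CH:2]/c1cccc(F)c1`, with a methylene end at C1 and the aryl group still on C2. Its C9-C2 double bond is drawn trans. No bond forms between atoms that were unbonded in the sultine.

Counted from the minimum at the reactant end of the path, the energies are electronic, at B3LYP-D3(BJ)/def2-SVP in the gas phase; how far a bond has come is measured by the share made of its change in Wiberg bond order from end to end of the path. 16.5 kcal/mol is the barrier, +4.4 kcal/mol the reaction energy. The saddle point has C1-S8 at 2.18 Å (bond order 0.47) and C2-O4 at 1.97 Å (bond order 0.40).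

The 134 steps of its class, computed alike, have a median of 55% for how far the two breaking bonds have come at the saddle point, and eight of ten lie between 52% and 57%; here it is 52% on the mean: this step lies at the lower edge of that span, within a point of its end. Of these steps the half with a reaction energy of +6.8 kcal/mol or under has its saddle points at a median of 54%, the other half at 56%: in this class the bonds have come less far at the saddle points of the less uphill steps; this step is of the less uphill half. Taken class by class, 159 classes computed alike: the classes' saddle points lie at a median of 26% in the third with the most downhill median reaction energies (-108.0 kcal/mol to -34.6 kcal/mol), 39% in the middle third, 51% in the third at the uphill end (-9.5 kcal/mol to +38.3 kcal/mol); this step's class, at +6.8 kcal/mol, belongs to the last third; for related steps textbooks know this direction, the more downhill the earlier the saddle point, as the Hammond postulate. On a next step of this step's class allow for 3 points to either side of the class's median: eight of ten or more of its steps lie within that; less far the less uphill that next step is.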